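Study notes on one step, beginning with what the forecaster had in front of it: the two structures, the bonds that change, the level, the medium and the question asked. It had no number of the calculation at all, so everything it said about heights and distances came from reading the drawings.

The reaction as drawn is `CC(C)/[CH:4]=[S+:7]/[O-:6].CCC[CH:3]=[CH2:2]>>CCC[C@H:3]1[O:6][S:7][C@H:4](C(C)C)[CH2:2]1`. As drawn, from left to right, this step is a 1,3-dipolar cycloaddition of a sulfine (a thiocarbonyl oxide) to an alkene. Partner A is `CC(C)/[CH:4]=[S+:7]/[O-:6]`, which bears C4, O6 and S7, and partner B is `[CH2:2]=[CH:3]CCC`, which bears C2 and C3.

Reading the drawing first. In partner A, C4 carries the isopropyl group and a hydrogen and is double-bonded to S7. S7 carries the formal plus charge and O6 the formal minus. In partner B, C2 is the bare methylene end of the double bond and C3 carries the propyl chain. Across the arrow, C4-C2 forms and O6-C3 forms, while C4-S7 drops to a single bond and C2-C3 drops to a single bond. The product ring has five atoms, running O6, S7, C4, C2, C3. The propyl chain ends up on C3 beside O6, and the isopropyl group stays on C4 beside S7.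

Now the forecaster's line of thought, kept apart from anything computed. The forecaster judged the unactivated alkene to be a poor partner for the sulfine. It reasoned that the sulfine would also have some stabilisation to give up. The forecaster concluded that these two costs would fix its figure for the barrier. On the distances, the forecaster reasoned that C2, the unsubstituted end, should be the accessible and nucleophile-like carbon. It reasoned that the positive sulfur should make C4 the electrophilic end. The forecaster expected the contact from O6 to the substituted C3 to be the longer of the two forming bonds. For the look of the transition state, the forecaster reasoned that both new bonds would still be long and that both pi systems would be only partly rehybridized. It concluded that the transition state would be central.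

From here on I go by the calculation. The saddle point is a genuine one, with a single imaginary frequency of 393i cm-1, and the path has a single stage.

Distances come first, one contact at a time. The optimised saddle point has C4-C2 at 2.18 Å at the transition state. The forecast of 2.20 Å for C4-C2 is 0.02 Å longer than the calculated value and counts as a hit.

Then the carbon-oxygen contact, where the structure has O6-C3 at 2.25 Å. The forecast of 2.35 Å for O6-C3 is 0.10 Å longer than the calculated value and counts as a hit.

For scale, keep the finished ring in mind, with C4-C2 at 1.54 Å at the product end of the path and O6-C3 at 1.42 Å.

Next, the energies. What follows is electronic energy at ωB97M-V/def2-TZVP on geometries from B3LYP-D3(BJ)/def2-SVP in the gas phase wherever nothing else is named, with each barrier counted from the separated molecules. The transition state computed for this step is the exo one; the endo one lies lower in energy. The step as a whole comes with a -38.0 kcal/mol reaction energy in electronic energy between the separate, relaxed molecules of the two sides at ωB97M-V/def2-TZVP//B3LYP-D3(BJ)/def2-SVP in the gas phase.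

And the climb to the saddle point? Across the methods tried, on the geometries optimised at B3LYP-D3(BJ)/def2-SVP, the saddle point's and those of the minima on both sides, the barrier in electronic energy above the separated molecules in the gas phase comes to 8.0 kcal/mol at B3LYP-D3(BJ)/def2-SVP, 16.4 kcal/mol at B3LYP/6-31G(d), 18.4 kcal/mol at M06-2X/def2-TZVP, 12.9 kcal/mol at ωB97X-D/def2-SVP and 18.6 kcal/mol at ωB97M-V/def2-TZVP. The blind forecast of 22.0 kcal/mol for the barrier in electronic energy above the separated molecules at ωB97M-V/def2-TZVP//B3LYP-D3(BJ)/def2-SVP in the gas phase lies 3.4 kcal/mol over the calculated value.

What do the frontier orbitals of the two molecules look like? Partner A has the HOMO of partner A at -6.6 eV at B3LYP-D3(BJ)/def2-SVP and the LUMO of partner A at -1.9 eV at B3LYP-D3(BJ)/def2-SVP. Partner B has the HOMO of partner B at -7.0 eV at B3LYP-D3(BJ)/def2-SVP and the LUMO of partner B at 0.4 eV at B3LYP-D3(BJ)/def2-SVP. Pairing them across the two molecules, the gap from the HOMO of partner B to the LUMO of partner A at B3LYP-D3(BJ)/def2-SVP, 5.1 eV, is smaller than the gap from the HOMO of partner A to the LUMO of partner B at B3LYP-D3(BJ)/def2-SVP, 7.0 eV.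

The last question is what the electrons and bonds are doing at the saddle point. By bond order is meant the Wiberg bond order in the IAO basis, by charge the IAO charge, at B3LYP-D3(BJ)/def2-SVP. Between the two molecules, partner A has taken up 0.10 e of charge at the transition state, and partner B has given up 0.10 e of charge at the transition state.

Bond by bond, the new contacts stand at a C4-C2 bond order of 0.40 at the transition state and an O6-C3 bond order of 0.28. Inside the partners, the same point shows a C4-S7 bond order of 1.31, a C2-C3 bond order of 1.54 and an S7-O6 bond order of 1.14.

As for progress, C4-C2 has covered 39% of the way to its product bond order, and O6-C3 has covered 29% of the way to its product bond order. The motion across the saddle point is worth noting too: C4-C2 makes up 64% of the stretching of the two forming bonds in the imaginary mode, and O6-C3 makes up 36% of the stretching of the two forming bonds in the imaginary mode. The structure has a synchronicity of 0.85 at the transition state. The two forming bonds have made 34% of their change in bond order on average at the transition state. The blind forecast that the transition state would be central does not hold: the transition state is early.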